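Let us begin with what is drawn on the board. We have two four-membered lactones, `CC(C)(C)[C@@H:9]1[CH2:7][O:3][C:1]1=O` and `O=[C:1]1[O:3][CH2:7][C@H:9]1c1ccccn1`, and they differ in one group only. That group stands on C9: a tert-butyl group in the first molecule, a 2-pyridyl group in the second. The tert-butyl group joins C9 through a saturated carbon, and the 2-pyridyl group joins it through a ring carbon next to nitrogen. We write the two reactions as `CC(C)(C)[C@@H:9]1[CH2:7][O:3][C:1]1=O>>CC(C)(C)[CH:9]=[C:1]=O.[CH2:7]=[O:3]` and `O=[C:1]1[O:3][CH2:7][C@H:9]1c1ccccn1>>O=[C:1]=[CH:9]c1ccccn1.[O:3]=[CH2:7]`. Each gives a ketene that keeps the group, along with formaldehyde. C9-C7 breaks and O3-C1 breaks, while C9-C1 rises to a double bond and C7-O3 rises to a double bond. The change therefore sits directly on an atom that loses a bond.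

What should such a group do? The forecaster reasoned that a group on C9 would matter in two ways: it could conjugate with the developing double bond of the ketene, and it could accept negative charge from C9. It expected the 2-pyridyl group to do both well. The forecaster judged that the tert-butyl group would offer only weak conjugative help and no acceptor ability. The forecaster concluded that the 2-pyridyl member would have the lower barrier, and it guessed a size for the gap.

Now the barriers. Energies are given in electronic energy at ωB97M-V/def2-TZVP//B3LYP-D3(BJ)/def2-SVP in the gas phase, unless something else is named, and a barrier is counted from the reactant at its lowest located minimum. The blind forecast that the 2-pyridyl member would have the lower barrier holds: the barrier in electronic energy above the reactant at its lowest located minimum at ωB97M-V/def2-TZVP//B3LYP-D3(BJ)/def2-SVP in the gas phase for the tert-butyl member, 61.2 kcal/mol, is higher than that for the 2-pyridyl member, 59.0 kcal/mol. Computed side by side, the barrier in electronic energy above the reactant at its lowest located minimum at ωB97M-V/def2-TZVP//B3LYP-D3(BJ)/def2-SVP in the gas phase of the tert-butyl member lies 2.2 kcal/mol above that of the 2-pyridyl member. As for the size of that gap, the blind forecast of 5.0 kcal/mol for the gap by which the 2-pyridyl member would lie below the other, both barriers taken in electronic energy above the reactant at its lowest located minimum at ωB97M-V/def2-TZVP//B3LYP-D3(BJ)/def2-SVP in the gas phase, came out 2.8 kcal/mol too large.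

We turn to the two transition states. Charges are IAO charges and bond orders are Wiberg bond orders in the IAO basis, at B3LYP-D3(BJ)/def2-SVP. The group stands on C9, and we start with C9-C7. C9-C7 at the transition state of the tert-butyl member, 2.25 Å, is shorter than that bond at the transition state of the 2-pyridyl member, 2.50 Å. Next comes the carbon-oxygen bond of the lactone. O3-C1 at the transition state of the tert-butyl member, 1.88 Å, is longer than that bond at the transition state of the 2-pyridyl member, 1.59 Å.

How far has each bond come at the two saddle points? O3-C1 and C9-C7 are about equally far along at the transition state of the tert-butyl member, and the transition state of the tert-butyl member is late. On the other half of the board, at the transition state of the 2-pyridyl member, C9-C7 is further along than O3-C1, and the transition state of the 2-pyridyl member is central.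

What about the charges on the reacting atoms? The two members are about the same in the charge on C9 and the charge on C1, all at the transition state. The two atoms that leave as formaldehyde are C7 and O3. The charge on C7 at the transition state of the 2-pyridyl member, 0.06 e, is more negative than that at the transition state of the tert-butyl member, 0.10 e, and the charge on O3 at the transition state of the tert-butyl member, -0.42 e, is more negative than that at the transition state of the 2-pyridyl member, -0.28 e.

Where does the step end? For the separated products, the reaction energy in electronic energy between the separate, relaxed molecules of the two sides at ωB97M-V/def2-TZVP//B3LYP-D3(BJ)/def2-SVP in the gas phase for the tert-butyl member, 39.0 kcal/mol, is higher than that for the 2-pyridyl member, 33.9 kcal/mol. We also have a second pair of barriers to set on the board. In the calculation, the barrier in electronic energy above the reactant at its lowest located minimum at B3LYP-D3(BJ)/def2-SVP in the gas phase for the tert-butyl member, 57.4 kcal/mol, is higher than that for the 2-pyridyl member, 50.9 kcal/mol.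

Does the C9-C7 distance at the transition state go along with the barrier here?

In this pair the lower barrier in electronic energy above the reactant at its lowest located minimum at ωB97M-V/def2-TZVP//B3LYP-D3(BJ)/def2-SVP in the gas phase goes with the longer C9-C7 distance at the transition state.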